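`O=[S@:3]1[CH2:8][C:5](c2ccc(F)cc2)=[CH:1][CH2:4][O:2]1>>O=[S:3]=[O:2].Fc1ccc([C:5](=[CH2:8])[CH:1]=[CH2:4])cc1`

`O=[S@@:3]1[CH2:8][CH:5]=[CH:1][CH2:4][O:2]1>>O=[S:3]=[O:2].[CH2:8]=[CH:5][CH:1]=[CH2:4]`

The two reactions shown share their class: either one, taken from left to right as drawn, is a retro-hetero-Diels-Alder loss of sulfur dioxide from a sultine to a diene.

Common to both members: the same six-membered ring on the left-hand side, running S3, C8, C5, C1, C4, O2 and back to S3, with a further oxygen on S3. Each left-hand side is one molecule, that sultine. Each right-hand side is two molecules: sulfur dioxide, holding S3 and O2, and an open-chain diene, holding C8, C5, C1 and C4 in a row. The ring is gone. Two single bonds break, C8-S3 and C4-O2, and no new bond joins atoms that were unbonded on the left. The rest is bond order as drawn: C8-C5 rises to a double bond, C1-C4 rises to a double bond, O2-S3 rises to a double bond, and C5-C1 drops to a single bond. Now the changed group: the 4-fluorophenyl member has a 4-fluorophenyl group on C5, the hydrogen member a hydrogen. On the left-hand side it sits on C5, a ring alkene carbon right next to C8, which carries the breaking bond to S3. On the right-hand side it sits on C5 as well, an inner carbon of the diene, with C8 as the methylene end beside it. Either way it is on an atom whose bonds change.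

A reaction energy is, for both members, the difference between the separate, relaxed molecules of the two sides, left-hand side subtracted from right-hand side; neither the kind of energy nor the medium changes: each number is an electronic reaction energy in the gas phase; lower means more negative or less positive, and a lower member is named only where the two differ by more than 1.0 kcal/mol; the same structures, those optimised at B3LYP-D3(BJ)/def2-SVP, are used at both levels.

The reaction energies at B3LYP-D3(BJ)/def2-SVP are 16.4 kcal/mol (the 4-fluorophenyl member) and 14.4 kcal/mol (the hydrogen member); the two differ by 2.0 kcal/mol, with the hydrogen member the lower.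

At B3LYP-D3(BJ)/def2-TZVP the reaction energy of the 4-fluorophenyl member is 6.0 kcal/mol and that of the hydrogen member 4.3 kcal/mol; the two differ by 1.7 kcal/mol, with the hydrogen member the lower.

Subtracting the 4-fluorophenyl member's reaction energy from the hydrogen member's gives the energy of a formal exchange: the hydrogen member's reaction forwards, the 4-fluorophenyl member's backwards.

From B3LYP-D3(BJ)/def2-SVP to B3LYP-D3(BJ)/def2-TZVP, -10.4 kcal/mol is the shift of the 4-fluorophenyl member's reaction energy and -10.1 kcal/mol that of the hydrogen member's: the difference goes from -2.0 kcal/mol to -1.7 kcal/mol, a change of 0.3 kcal/mol.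

Within the class (240 counted pairs from 221 reactions), 0.2 kcal/mol is the median size of a difference's change, 10.9 kcal/mol that of a reaction energy's shift; in eight pairs out of ten the change is 0.6 kcal/mol or less; 132 pairs can be ranked at B3LYP-D3(BJ)/def2-SVP, and at B3LYP-D3(BJ)/def2-TZVP the ranking is unchanged in 117, reversed in none and lost, as too close, in 15; that count includes this pair.

Given a further pair from this class, the difference at B3LYP-D3(BJ)/def2-SVP serves as the estimate at B3LYP-D3(BJ)/def2-TZVP, to within 0.6 kcal/mol eight times out of ten; in 117 of the 132 ranked pairs the lower member stays the same; for a single reaction energy the median shift is 10.9 kcal/mol, two times the difference's 0.2 kcal/mol or more; what is measured is the change of level, not the error of either level.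

For this pair the rule is off by 0.3 kcal/mol, a miss within the 0.6 kcal/mol that covers eight pairs in ten; at B3LYP-D3(BJ)/def2-SVP as at B3LYP-D3(BJ)/def2-TZVP, the lower reaction energy belongs to the hydrogen member.

How often such an estimate holds was counted on some computed cases of the class; for further cases it may hold less often.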